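Student: How high is the barrier when the guanidine `[H]/N=[C:8](\N)[N:1](C)C` adds to the alkene `[CH2:5]=[C:4](C)C`, and what does the saddle point look like?

Let me begin with what the forecaster could see, and what not. It had the two drawn reactants, the drawn product `[H]/N=[C:8](\N)[CH2:5][C:4](C)(C)[N:1](C)C`, the list of bonds that change, and the method. It had no number from the calculation. The drawn structures say this: C8-C5 forms, N1-C4 forms and N1-C8 breaks, while C4-C5 drops to a single bond. The four reacting atoms N1, C8, C5 and C4 make a ring of four atoms at the transition state.

From there the reasoning went as follows. The forecaster reasoned that a four-centre addition of a single bond to a double bond would have poor orbital overlap, so that the barrier should be very high. It thought that C8 would be a weak electrophile, stabilised by its three nitrogen neighbours, and that the alkene would be only a weak nucleophile. The forecaster pictured C5 attacking C8 while positive charge would gather on C4, where two methyl groups should stabilise it. It reasoned that this polar help should pull the barrier down, and that the cost of breaking N1-C8 should push it up. On the lengths, the forecaster expected C8-C5 to be the tighter of the two new contacts at the saddle point, and it expected N1-C4 to be clearly the wider one. The forecaster argued that the product would gain two single bonds but give up the stabilisation at C8, so that the driving force should be close to nothing. With that and a high barrier, it expected a central transition state.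

The RGD1 data set reports no path followed from this saddle point at a DFT level; it assigned the saddle point to this reaction with a trained classifier. The saddle point and the energies are the set's: electronic energies at B3LYP-D3/TZVP in the gas phase, each side as the set optimised it, each molecule on its own. Ours, at B3LYP-D3(BJ)/def2-SVP on the set's geometries, are the bond orders (Wiberg, IAO basis) and the IAO charges.

Take the geometry of the four-membered ring to begin with. The optimised saddle point has C8-C5 measuring 2.01 Å at the transition state. On this carbon-carbon contact, the forecast of 1.95 Å for C8-C5 is 0.06 Å shorter than the calculated value and counts as a hit. The other new contact appears with N1-C4 measuring 1.97 Å. The forecast of 2.45 Å for N1-C4 is 0.48 Å longer than the calculated value. The bond that breaks shows N1-C8 measuring 1.55 Å.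

Next, the bond orders tell how far each bond has changed in that one picture. For the two new bonds: C8-C5 stands at 46% of its change in bond order, and N1-C4 stands at 47% of its change in bond order. For the breaking bond, N1-C8 stands at 27% of its change in bond order. The alkene bond shows a bond order of 1.22 for C4-C5. Over the set, on average the three forming and breaking bonds stand at 40% of their change in bond order. As to where the saddle point lies between the two sides, the blind forecast that the transition state would be central does not hold: the transition state is early.

Now the energies, which is what you asked about. The two sides differ by a -13.1 kcal/mol reaction energy. At this level, measured from the separate reactants, the driving force is larger than the forecaster's guess of close to nothing. For the back reaction the calculation has a reverse barrier of 74.5 kcal/mol above the product. In the forward direction it gives a 61.4 kcal/mol barrier above the separate reactants. Set against that number, the blind forecast of 72.0 kcal/mol for the barrier lies 10.6 kcal/mol over the calculated value.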